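Question: in the step `C[CH:4]([NH:1][NH:2]N)[CH3:3]>>C[CH-:4]/[NH+:1]=[N:2]\N.[CH4:3]`, which bonds change, and how far is the barrier of a step like this one corrected?

The reactant `C[CH:4]([CH3:3])[NH:1][NH:2]N` is an open chain of three nitrogen atoms with an isopropyl group at one end. N1 bears that group through C4 and carries one hydrogen. C4 bears C3, the other methyl group and one hydrogen. The middle nitrogen, N2, bears H2 and the terminal amino group. Sorted by what happens to the bonds, this step stands with steps that start from one molecule, from a public data set, recomputed at one level, in which likewise a carbon-hydrogen bond forms, a carbon-carbon bond breaks, a hydrogen-nitrogen bond breaks and a nitrogen-nitrogen single bond becomes a double bond. In the steps of one class the same bonds change and the same ones share an atom; the members have at most 10 non-hydrogen atoms.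

Answer: one molecule gives two, `C[CH-:4]/[NH+:1]=[N:2]\N` and the methane `[CH4:3]`. The N2-H2 bond breaks, and H2 ends up on C3, where C3-H2 forms as a new bond. C4-C3 breaks in the same step, which frees C3 with its three original hydrogens and the former H2 as methane. N1-N2 rises to a double bond. At the saddle point the reacting atoms C4, N1, N2, H2 and C3 form a ring of five atoms. What is new in `C[CH-:4]/[NH+:1]=[N:2]\N` is that double bond between the two nitrogens, with a formal positive charge on N1, which still carries its hydrogen. C4 now bears one methyl group, one hydrogen and a formal negative charge, and N2 now bears the amino group as its one substituent.

One level throughout, B3LYP-D3(BJ)/def2-SVP, geometries and harmonic frequencies included; 298.15 K, an ideal gas at 1 atm; in this class one molecule passes through the saddle point; each barrier is taken from the minimum at the reactant end of the path. To the electronic barrier are added the changes in zero-point energy and thermal enthalpy and the entropy term, which is minus the temperature times the change in entropy. For this step the calculation gives 69.8 kcal/mol in electronic energy and 63.3 kcal/mol in free energy: its correction is -6.5 kcal/mol. The entropy term alone comes to -0.8 kcal/mol: a single molecule keeps its translation and nearly all its rotation on the way to the saddle point. Counted over 51 of the class's steps, the correction has a median of -5.5 kcal/mol; the middle four fifths reach from -6.5 kcal/mol to -4.6 kcal/mol; the step told here lies at the lower end of that range. On a further step of the class take 5.5 kcal/mol off the electronic barrier and keep a margin of 1.0 kcal/mol: that held in at least four of five counted steps. For this step the median correction gives 64.3 kcal/mol, the computed barrier 63.3 kcal/mol: a gap of 1.0 kcal/mol, inside the margin.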